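How high is the barrier of this one step? Here is the reaction as drawn: `[C@H](Sc1nc(-c2ccccc2)c([nH]1)-c1ccccc1)([C:2]([O:3][CH2:1][CH:6]=[CH2:9])=[CH2:4])c1ccccc1>>c1cccc(c1)-c1c(-c2ccccc2)[nH]c(n1)S[C@@H]([C:2](=[O:3])[CH2:4][CH2:9][CH:6]=[CH2:1])c1ccccc1`. The drawing shows a Claisen rearrangement of an allyl enol ether.

I read the left side atom by atom. O3 is bonded to C1 and to C2. C2 carries a double bond to C4, a methylene end. C1 is a methylene group bonded to C6, and C6 carries a double bond to C9, another methylene end. So the reacting atoms form one chain: C4, C2, O3, C1, C6, C9.

Now the right side. C4 is bonded to C9, and O3 is bonded to C2 alone. I commit to the list. C9-C4 forms. C1-O3 breaks. C2-C4 turns into a single bond. O3-C2 turns into a double bond. C9-C6 becomes single. C6-C1 turns into a double bond.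

What sits on these atoms? C2 bears the stereocentre, a carbon with a hydrogen, a phenyl ring and a sulfur atom. The sulfur links it to an imidazole ring with two phenyl groups and an N-H. In the reactant, C4 and C9 carry hydrogens and nothing else outside the chain.

I take the bond that breaks and the bond that forms. How long are they at the saddle point? The reactant has a C1-O3 length of 1.43 Å at the start of the path. The product has C9-C4 at 1.54 Å at the product end of the path. The transition state has 2.26 Å for C9-C4 and 1.91 Å for C1-O3 at the transition state.

Lengths cover two bonds of my list, and I want all of them. For what comes next, GFN2-xTB provided the Wiberg bond orders. What are the bond orders of the bonds that form and break? The saddle point shows a C9-C4 bond order of 0.33 at the transition state, beside a C1-O3 bond order of 0.44. What about the enol side of the chain? There the saddle point shows a C2-C4 bond order of 1.49, beside an O3-C2 bond order of 1.35. And the allyl side? Here I find a C9-C6 bond order of 1.55, beside a C6-C1 bond order of 1.38.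

Now I return to my opening question. Gas-phase electronic energy is meant, measured from the minimum on the reactant side, unless noted. OrbMol v2 (a neural network potential) provided both energies and geometries. The computation gives a barrier of 30.5 kcal/mol. The path began from a single initial conformer.

One question is left. How does the product compare with the reactant? The computed answer is a reaction energy of -22.6 kcal/mol from start to end of the path. The potential imitates ωB97M-V with def2-TZVPD. A fit to DFT on similar steps lowered the energy of the saddle point by three tenths of a kcal/mol.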